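Notes to self, reading the groups off the drawing of `CSc1ccc([N:9]=[N+:5]=[N-:1])cc1.C/[CH:7]=[CH:6]\C=O>>CSc1ccc([N:9]2[N:5]=[N:1][C@H:6](C=O)[C@@H:7]2C)cc1`: N9 is the azide nitrogen that carries the aryl ring, a benzene ring with a methylthio group in the para position, and N1 is the terminal nitrogen, bonded only to N5. On the alkene, C7 carries a methyl group and one hydrogen, and C6 carries an aldehyde group and one hydrogen.

The step drawn here, read from left to right, is a 1,3-dipolar cycloaddition of an azide to an alkene.

Left side, two molecules. One is an aryl azide: a chain of three nitrogens, N9, N5 and N1, with a formal plus charge on N5 and a formal minus charge on N1. The other is crotonaldehyde in its cis form: the methyl group and the aldehyde group stand on the same side of the double bond between C7 and C6. Right side, one molecule, a triazoline with no formal charges as drawn. Two new bonds make it. N9-C7 forms, joining the aryl-bearing nitrogen to the methyl-bearing carbon, and N1-C6 forms, joining the terminal nitrogen to the aldehyde-bearing carbon. The ring that closes has five atoms: N9, N5, N1, C6 and C7. No drawn bond breaks. C7-C6 drops to a single bond, and N9-N5 drops to a single bond. The one double bond of the ring lies between N5 and N1. N9 now has three single bonds, to N5, to C7 and to the aryl ring. C6 and C7 are both drawn as stereocentres.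

One set of geometries, optimised at B3LYP-D3(BJ)/def2-SVP, serves both levels; by reaction energy is meant the difference between the separate, relaxed molecules of the two sides; the energies are electronic, in the gas phase. The reaction energy of this step is -24.5 kcal/mol at M06-2X/def2-TZVP, -27.7 kcal/mol at ωB97M-V/def2-TZVP; that is a shift of -3.2 kcal/mol. For this class (636 counted steps), shifts run from -4.0 kcal/mol to -2.8 kcal/mol in eight cases of ten, with a median of -3.4 kcal/mol; this step, one of those counted, lies inside that span. As to a further step of the class, take 3.4 kcal/mol off the value at M06-2X/def2-TZVP, and the result estimates its reaction energy at ωB97M-V/def2-TZVP, with a margin of 0.6 kcal/mol, that span's farthest reach from its median; that margin is on the change of level alone. Worked on this step, -24.5 kcal/mol less 3.4 kcal/mol makes -27.9 kcal/mol, against -27.7 kcal/mol at ωB97M-V/def2-TZVP, a gap of 0.2 kcal/mol, inside the margin.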